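Which groups sit at the atoms that react? In the ketone `Fc1ccc([C:8]2=[C:6](C(F)(F)F)[CH2:7][C:4](=[O:2])[CH2:9]2)cc1`, a para-fluorophenyl group stands on C8 and a trifluoromethyl group on C6. These are the two alkene carbons of the ring, and neither bears a hydrogen. C7 and C9 are methylene carbons, each with two hydrogens, and C4 bears the carbonyl oxygen O2.

How are these atoms linked? The ring has five members, running from C8 to C6, C7, C4 and C9 and back to C8. Its double bond is C8-C6. C7 is the neighbour of the carbon with the trifluoromethyl group, and C9 is the neighbour of the carbon with the aryl group. C4 is bonded to both methylene carbons and to neither alkene carbon.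

What does the drawn reaction make of this ring? The whole step is `Fc1ccc([C:8]2=[C:6](C(F)(F)F)[CH2:7][C:4](=[O:2])[CH2:9]2)cc1>>[O+:2]#[C-:4].Fc1ccc([C:8](=[CH2:9])[C:6](C(F)(F)F)=[CH2:7])cc1`.

The step drawn here, read from left to right, is a cheletropic loss of carbon monoxide from a cyclic ketone to a diene.

Which bonds change? Two bonds break, C9-C4 and C7-C4, and these are the two bonds that hold the carbonyl carbon in the ring. No new sigma-type link between separate atoms appears anywhere in the step. C9-C8 rises to a double bond, C6-C7 rises to a double bond, and C8-C6 drops to a single bond.

What leaves, and what stays? C4 leaves with O2 alone, and the bond between them is drawn as a triple bond, with a formal minus charge on C4 and a formal plus charge on O2. The open chain that stays has C9 and C7 as its two methylene ends.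

Barriers from the reactant at its lowest located minimum, in electronic energy, in the gas phase, on geometries optimised at B3LYP-D3(BJ)/def2-SVP.

From B3LYP-D3(BJ)/def2-SVP to ωB97M-V/def2-TZVP this step's barrier goes from 55.6 kcal/mol to 56.6 kcal/mol: by +1.0 kcal/mol.

The 378 steps of its class computed alike show +2.5 kcal/mol in the median for that change, eight of ten between +1.2 kcal/mol and +3.4 kcal/mol: this step lies under the lower end of that span.

Add the class's median to a barrier at B3LYP-D3(BJ)/def2-SVP: in eight of ten or more of these steps the sum lay within 1.3 kcal/mol of the barrier at ωB97M-V/def2-TZVP; on a next step of the class allow for as much.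

For this step the sum did not come within the allowance: 58.1 kcal/mol, 1.5 kcal/mol from its barrier at ωB97M-V/def2-TZVP.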